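Look first at what is drawn. The amino member brings `N[C:3](=[O:9])O` to the imine `C=[N:1][CH:6](C)C`, and the methyl member brings `C[C:3](=[O:9])O` to that same imine. What sits on the reacting atoms? C3 carries a hydroxyl, the carbonyl oxygen O9 and one further group, amino in one member and methyl in the other. That group is the one change, and you find it directly on C3, an atom that takes on a new bond. N1 carries a methylene end and the isopropyl carbon C6.

Which bonds must change? N1-C3 forms, C6-O9 forms and C6-N1 breaks, so the isopropyl group moves from nitrogen to oxygen. C3-O9 drops to a single bond, and the reacting atoms form a ring of four atoms at the transition state.

What would you expect from the structures alone? The forecaster reasoned that the group on C3 would decide how willing C3 would be to accept N1. It reasoned that the amino lone pair would be delocalized into the carbonyl and that reaching the tetrahedral transition state would give up that stabilization. A methyl group should donate only weakly, and C3 should then be the better electrophile. The forecaster expected the methyl member to have the lower barrier. It also guessed the size of the gap.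

Energies are given in electronic energy at ωB97M-V/def2-TZVP//B3LYP-D3(BJ)/def2-SVP in the gas phase, unless something else is named, and a barrier is counted from the complex of the two partners. In the calculation, the blind forecast that the methyl member would have the lower barrier holds: the barrier in electronic energy above the complex of the two partners at ωB97M-V/def2-TZVP//B3LYP-D3(BJ)/def2-SVP in the gas phase for the methyl member, 78.7 kcal/mol, is lower than that for the amino member, 84.2 kcal/mol. On the size of the gap, the blind forecast of 4.0 kcal/mol for the gap by which the methyl member would lie below the other, both barriers taken in electronic energy above the complex of the two partners at ωB97M-V/def2-TZVP//B3LYP-D3(BJ)/def2-SVP in the gas phase, came out 1.5 kcal/mol too small, which counts as a hit. Going from methyl to amino, the barrier in electronic energy above the complex of the two partners at ωB97M-V/def2-TZVP//B3LYP-D3(BJ)/def2-SVP in the gas phase of the amino member lies 5.5 kcal/mol above that of the methyl member.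

Now open the two transition states. Bond orders are Wiberg bond orders in the IAO basis, at B3LYP-D3(BJ)/def2-SVP. The group stands on C3. The next bond to ask about is N1-C3. The two members are about the same in the N1-C3 distance, the share of its change in bond order that N1-C3 has made, the share of its change in bond order that C6-O9 has made and the share of its change in bond order that C6-N1 has made, all at the transition state.

What about the bond that breaks? C6-N1 at the transition state of the amino member, 2.22 Å, is longer than that bond at the transition state of the methyl member, 2.16 Å. And the new bond to O9? The amino member shows C6-O9 measuring 2.24 Å at the transition state of the amino member, and the methyl member shows C6-O9 measuring 2.21 Å at the transition state of the methyl member.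

Which bond has moved furthest inside each member? Take amino: at the transition state of the amino member, C6-N1 is less advanced than N1-C3, and at the transition state of the amino member, C6-O9 is less advanced than C6-N1. Now take methyl: at the transition state of the methyl member, C6-N1 is less advanced than N1-C3, and C6-N1 is further along than C6-O9 at the transition state of the methyl member. Where on the path do these structures stand? In the calculation, the transition state is late in both members.

Where does the step end? The reaction energy in electronic energy between the minima at the two ends of the path at ωB97M-V/def2-TZVP//B3LYP-D3(BJ)/def2-SVP in the gas phase for the methyl member, 12.0 kcal/mol, is lower than that for the amino member, 19.0 kcal/mol.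

Finally, you can set the barriers from the geometry calculation beside those above. The amino member has an 82.0 kcal/mol barrier in electronic energy above the complex of the two partners at B3LYP-D3(BJ)/def2-SVP in the gas phase for the amino member. The methyl member has a 75.9 kcal/mol barrier in electronic energy above the complex of the two partners at B3LYP-D3(BJ)/def2-SVP in the gas phase for the methyl member.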